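`C1COC(/[CH:3]=[CH:5]\[CH2:9][N:1]=[N+:8]=[N-:6])O1>>C1COC([C@@H:3]([N:6]=[N+:8]=[N-:1])[CH:5]=[CH2:9])O1`

`CC(C)(C)/[CH:3]=[CH:5]\[CH2:9][N:1]=[N+:8]=[N-:6]>>CC(C)(C)[C@H:3]([CH:5]=[CH2:9])[N:6]=[N+:8]=[N-:1]`

The pair shown is made of two reactions of a single class: from left to right as drawn, a [3,3]-sigmatropic shift of an allylic azide (Winstein rearrangement) each time.

The single change between the two structures is the group on C3. The 1,3-dioxolan-2-yl member carries there a five-membered ring of three carbons and two oxygens, attached through the ring carbon that stands between the two oxygens; the tert-butyl member carries a carbon with three methyl groups. On the left-hand side of each reaction, C9 is a methylene carbon bonded to N1 of the azide chain, with N6 at the free end of that chain, and C5 is double-bonded to C3. On the right-hand side of each reaction, the azide chain is attached through N6 and N1 is its free end, while C5 and C9 form a terminal vinyl group. The right-hand side has the new bond N6-C3, and N1-C9 is lost. C9-C5 rises to a double bond, and C5-C3 drops to a single bond. On each side the changed group is bonded directly to C3, an atom whose bonds change: on the left to a carbon of the double bond, on the right to the carbon bearing the azide.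

Reactants and products keep their gas-phase structures, and the solvent model is applied to these in a single-point calculation; both reaction energies are defined alike: the difference between the reactant and the product, each at its lowest located minimum, with the left-hand side subtracted; lower means more negative or less positive, and a lower member is named only where the two differ by more than 1.0 kcal/mol; what is compared throughout is the electronic reaction energy at B3LYP-D3(BJ)/def2-SVP.

In the gas phase, -0.4 kcal/mol is computed as the reaction energy of the 1,3-dioxolan-2-yl member, -3.2 kcal/mol as that of the tert-butyl member; the two differ by 2.8 kcal/mol, with the tert-butyl member the lower.

For the reaction energy in a conductor-like polarizable continuum model of toluene the calculation returns -0.8 kcal/mol for the 1,3-dioxolan-2-yl member and -3.0 kcal/mol for the tert-butyl member; the difference comes to 2.2 kcal/mol, and the lower value belongs to the tert-butyl member.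

The difference, the tert-butyl member's reaction energy less the 1,3-dioxolan-2-yl member's, is itself a reaction energy: that of a formal exchange, the tert-butyl member's reaction run forwards and the 1,3-dioxolan-2-yl member's run backwards.

On going from the gas phase to the conductor-like model of toluene the reaction energy of the 1,3-dioxolan-2-yl member shifts by -0.4 kcal/mol, the one of the tert-butyl member by +0.2 kcal/mol; the difference was -2.8 kcal/mol and becomes -2.2 kcal/mol: a change of 0.6 kcal/mol.

For 71 pairs from 50 reactions of the class, one reaction energy shifts by 0.4 kcal/mol and a pair's difference by 0.4 kcal/mol (median sizes); in eight pairs out of ten the difference changes by 0.8 kcal/mol at most; a lower member is named in the gas phase in 51 pairs; in the conductor-like model of toluene that member stays lower in 49, gives way in none, and the call is too close in 2; that count includes this pair.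

Looking ahead to the next pair of this class, carry the difference in the gas phase over unchanged; eight times out of ten the difference in the conductor-like model of toluene lies within 0.8 kcal/mol of that; of the 51 ranked pairs the ranking survives in 49; here the difference is no steadier than a single reaction energy, whose median shift is 0.4 kcal/mol against 0.4 kcal/mol; agreement between the two settings is counted; the accuracy of the continuum model is a separate matter.

Held against that rule, this pair's difference changes by 0.6 kcal/mol, within the rule's 0.8 kcal/mol; the tert-butyl member stays the lower member, in the gas phase and in the conductor-like model of toluene.

How often such an estimate holds was counted on some computed cases of the class; for further cases it may hold less often.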